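In `O=c1o[cH:7][cH:1][cH:9][cH:5]1` the ring oxygen stands on C7 and the lactone carbonyl carbon on C5, while in `CC/[CH:4]=[CH:6]/C=O` an ethyl group stands on C4 and a formyl group on C6; the product side is `CC[C@H:4]1[C@H:7]2OC(=O)[C@H:5]([CH:9]=[CH:1]2)[C@@H:6]1C=O`. The step drawn here, read from left to right, is a Diels-Alder reaction of a 2-pyrone with an alkene. The first molecule on the left is an unsaturated lactone whose six-membered ring holds five carbons and one oxygen. The second is an open-chain unsaturated aldehyde of five carbons, with the ethyl and formyl groups drawn trans across the double bond C6-C4. The right side holds one molecule, a bridged bicyclic lactone with C5 and C7 as bridgeheads, linked by three bridges of two atoms each: the ring oxygen with the carbonyl carbon, C1 with C9, and C4 with C6. Two bonds are new on the product side, C5-C6 and C7-C4, and no bond is gone. C1-C7, C5-C9 and C6-C4 each drop to a single bond, and C9-C1 rises to a double bond. C6, with its formyl group, is now bonded to C5, next to the carbonyl carbon; C4, with its ethyl group, is bonded to C7, next to the ring oxygen. C4, C5, C6 and C7 each keep one hydrogen and are drawn as stereocentres in the product. Electronic energies in the gas phase are used throughout; the geometries come from B3LYP-D3(BJ)/def2-SVP and stay the same at both levels; a reaction energy is the difference between the separate, relaxed molecules of the two sides. At B3LYP/def2-SVP this step's reaction energy is -11.1 kcal/mol; at B3LYP-D3(BJ)/def2-SVP it is -21.6 kcal/mol: the reaction energy shifts by -10.5 kcal/mol. Over 317 counted steps of this class, the median shift is -10.4 kcal/mol and eight of ten fall between -12.2 kcal/mol and -8.8 kcal/mol; this step is among those counted and lies inside that span. With a further step of this class in hand, the estimate of the reaction energy at B3LYP-D3(BJ)/def2-SVP is the value at B3LYP/def2-SVP less 10.4 kcal/mol; the margin is 1.8 kcal/mol, that span's farthest reach from its median; the margin is on the shift between the two levels alone, not on how accurate either level is. Worked on this step, -11.1 kcal/mol less 10.4 kcal/mol makes -21.5 kcal/mol; the value computed at B3LYP-D3(BJ)/def2-SVP is -21.6 kcal/mol, a gap of 0.1 kcal/mol, inside the margin.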